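What happens, bond by bond, as these two partners join into one ring?

Let us begin at the reactant end, with nothing but the structures in front of us. As drawn, the reaction is `[CH:5]#[N+:4][CH2-:9].CC[N:1]=[C:7](C)C>>CC[N:1]1[CH2:9][N:4]=[CH:5][C:7]1(C)C`. As drawn, from left to right, this step is a 1,3-dipolar cycloaddition of a nitrile ylide to an imine.

Take the left partner atom by atom. C5 carries one hydrogen and a triple bond to N4. N4 bears the formal positive charge and is joined to C9. C9 is a methylene end with the formal negative charge. So this partner is a chain of three heavy atoms, with carbon at both ends.

Now the right partner. N1 carries the ethyl group and a double bond to C7. C7 carries two methyl groups.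

Compare that with the right-hand side of the reaction. C5 is now bonded to C7, and C9 is now bonded to N1. Two bonds form, then: C5-C7 and C9-N1. C7-N1, drawn double in the imine, drops to a single bond, and C5-N4, drawn triple in the nitrile ylide, drops to a double bond. The product is a five-membered ring with no formal charges left on it. Going round that ring, you meet N1, C9, N4, C5 and C7. N1 keeps its ethyl group, and C7 keeps its two methyl groups.

From here on we need energies and bond orders, so two conventions come in. The level is B3LYP-D3(BJ)/def2-SVP in the gas phase and the energies are given in electronic energy, unless something else is named; a barrier is counted from the complex of the two partners. The bond orders are of Wiberg's kind, in the IAO basis.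

With those in hand, take the pairs C5-C7 and C9-N1 on the climb: at 24% of the stretch of the path in which the bonds change the electronic energy at B3LYP-D3(BJ)/def2-SVP in the gas phase is 12.7 kcal/mol above the complex of the two partners, with C5-C7 at 2.44 Å (bond order 0.17), C9-N1 at 2.38 Å (0.16).

Where does the transition state lie? The transition state comes at 35% of the stretch of the path in which the bonds change.

How high does it stand? The calculation gives a barrier of 14.0 kcal/mol in electronic energy above the complex of the two partners at B3LYP-D3(BJ)/def2-SVP in the gas phase. Beside it stands a barrier of 14.8 kcal/mol in electronic energy above the complex of the two partners at ωB97M-V/def2-TZVP//B3LYP-D3(BJ)/def2-SVP in the gas phase.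

How far have the two forming bonds come at the transition state? The two forming bonds have made 27% of their change in bond order at the transition state, on average: by that measure (under 40% early, over 60% late) it is early; where it lies on the way, in per cent of the stretch, is another measure. Along the path the bonds change in one stage.

Now look at C5-C7 and C9-N1 once more: at 96% of the stretch of the path in which the bonds change the electronic energy at B3LYP-D3(BJ)/def2-SVP in the gas phase is 37.6 kcal/mol below the complex of the two partners, with C5-C7 at 1.67 Å (bond order 0.90), C9-N1 at 1.64 Å (0.92). The point at 96% of that stretch is not the path's end: its energy stands 14.4 kcal/mol above the minimum at the product end of the path. The step comes with a reaction energy in electronic energy between the minima at the two ends of the path at B3LYP-D3(BJ)/def2-SVP in the gas phase that comes to -52.0 kcal/mol.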